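`N[C:8](=O)/[C:9]([OH:7])=[CH:5]/N`

Student: When someone quotes a barrier for this carbon shift, how much does the number depend on the level behind it?

Tutor: Let us begin with the bonds. C8-C5 forms and C8-C9 breaks, in the same step. Here is the whole change with its labels: `N[C:8](=O)/[C:9]([OH:7])=[CH:5]/N>>[H]/[O+:7]=[C-:9]/[CH:5](N)[C:8](N)=O`. In the reactant `N[C:8](=O)/[C:9]([OH:7])=[CH:5]/N` the amide carbon C8 is attached to C9, the carbon that also bears the hydroxyl oxygen O7. C9 is drawn with a double bond to C5, and C5 carries an amino group and one hydrogen. In the product `[H]/[O+:7]=[C-:9]/[CH:5](N)[C:8](N)=O` the amide group stands on C5. C9 keeps only two neighbours, C5 and O7, and the drawing gives it a negative formal charge, with the positive one on O7, which still holds its hydrogen. C9-C5 drops to a single bond, and C9-O7 rises to a double bond. So the amide group walks from one carbon to the next one along. At the saddle point the reacting atoms C8, C9 and C5 form a ring of three atoms.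

Now an energy is needed, and with it a convention: the level is B3LYP-D3(BJ)/def2-SVP in the gas phase and the energies are given in electronic energy, unless something else is named; a barrier is counted from the minimum at the reactant end of the path. The saddle point and the minima on both sides were optimised there, and every other level is a single point on those structures.

How high is the climb where the geometries were found? The calculation gives a barrier of 65.9 kcal/mol in electronic energy above the minimum at the reactant end of the path at B3LYP-D3(BJ)/def2-SVP in the gas phase. And where does the path end? It gives a reaction energy of 58.6 kcal/mol in electronic energy between the minima at the two ends of the path at B3LYP-D3(BJ)/def2-SVP in the gas phase.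

What does the same functional give when its dispersion term is left out? The calculation gives a barrier of 66.6 kcal/mol in electronic energy above the minimum at the reactant end of the path at B3LYP/def2-SVP//B3LYP-D3(BJ)/def2-SVP in the gas phase. For the term itself, at B3LYP-D3(BJ)/def2-SVP, in electronic energy, the D3(BJ) dispersion term moves the barrier, counted from the minimum at the reactant end of the path, by 0.7 kcal/mol, which counts as about the same.

Next comes a different functional with a different basis set. For the climb the calculation gives a barrier of 64.5 kcal/mol in electronic energy above the minimum at the reactant end of the path at M06-2X/def2-TZVP//B3LYP-D3(BJ)/def2-SVP in the gas phase. Against the starting level, going from B3LYP-D3(BJ)/def2-SVP to M06-2X/def2-TZVP//B3LYP-D3(BJ)/def2-SVP, in electronic energy in the gas phase, lowers the barrier, counted from the minimum at the reactant end of the path, by 1.4 kcal/mol. For the two ends of the path it gives a reaction energy of 55.9 kcal/mol in electronic energy between the minima at the two ends of the path at M06-2X/def2-TZVP//B3LYP-D3(BJ)/def2-SVP in the gas phase.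

One functional remains, with that same second basis set. Here the calculation gives a barrier of 62.9 kcal/mol in electronic energy above the minimum at the reactant end of the path at ωB97M-V/def2-TZVP//B3LYP-D3(BJ)/def2-SVP in the gas phase, and for the two ends it gives a reaction energy of 53.1 kcal/mol in electronic energy between the minima at the two ends of the path at ωB97M-V/def2-TZVP//B3LYP-D3(BJ)/def2-SVP in the gas phase. As for the shift you asked about, going from B3LYP-D3(BJ)/def2-SVP to ωB97M-V/def2-TZVP//B3LYP-D3(BJ)/def2-SVP, in electronic energy in the gas phase, lowers the barrier, counted from the minimum at the reactant end of the path, by 3.0 kcal/mol.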